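Let us put the step on the board and look at it before anything else: `[N-:9]=[N+:5]=[O:4].C[C:3](C)=[CH:2]OC(F)(F)F>>C[C:3]1(C)[O:4][N:5]=[N:9][C@@H:2]1OC(F)(F)F`. The forecaster thought at once about the carbon-carbon double bond. It reasoned that the ether oxygen on C2 would polarise that bond and make C3 the nucleophilic end. The forecaster argued that the trifluoromethyl group would weaken this donor, but that the donor would still polarise the double bond.

The step drawn here, read from left to right, is a 1,3-dipolar cycloaddition of nitrous oxide to an alkene. Partner A is `[N-:9]=[N+:5]=[O:4]`, which bears O4, N5 and N9, and partner B is `C[C:3](C)=[CH:2]OC(F)(F)F`, which bears C2 and C3.

Let us read the drawing slowly. C3 carries two methyl groups, and C2 carries one hydrogen and the trifluoromethoxy group. O4 stands at one end of partner A and N9 at the other, with N5 between them. Two bonds form, O4-C3 and N9-C2. C3-C2 drops to a single bond, and O4-N5 drops to a single bond as well. The product is a five-membered ring that keeps a double bond between the two nitrogens.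

Now back to the forecast. The forecaster took the oxygen O4 for the electrophilic end, probably wrongly, since in nitrous oxide that end is usually the terminal nitrogen, and expected O4 to pair with the nucleophilic C3. It reasoned that this match would make O4-C3 the shorter contact at the transition state. The forecaster judged that the two methyl groups on C3 would stretch that distance somewhat and leave the ordering intact. N9-C2 should then be the longer contact, with the electron-poor terminal nitrogen trailing behind.

The forecaster thought partner A would be a sluggish reactant. Its frontier orbitals should match poorly with those of partner B, and bending it should cost energy. The forecaster reasoned that the weakened donor and the two methyl groups would do little to help. It expected a large entropy cost as well for bringing two molecules into one tight cyclic transition state. All of these costs should land in the barrier in free energy.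

The forecaster assumed that the product would form with large exergonicity, so the transition state should come before bond formation has gone far. It reasoned that the shorter oxygen-carbon contact would keep the transition state from being clearly early. It concluded that the transition state would be central.

Now we let the calculation speak, and here the level is ωB97M-V/def2-TZVP//B3LYP-D3(BJ)/def2-SVP in the gas phase, energies are told in free energy (harmonic, 1 atm) and a barrier is measured from the separated molecules, save where something else is named. We begin at the saddle point, which the calculation locates with a single imaginary frequency of 483i cm-1. The path runs in one stage.

Electronic energy comes first, partner by partner. The 34.3 kcal/mol of electronic energy to distort partner A, the 11.7 kcal/mol of electronic energy to distort partner B and the electronic interaction energy of -19.8 kcal/mol between them add up to the barrier of 26.2 kcal/mol in electronic energy above the separated molecules at B3LYP-D3(BJ)/def2-SVP in the gas phase.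

Next we ask what the climb comes to in free energy. Level after level on the same structures (the saddle point and the minima on both sides, from B3LYP-D3(BJ)/def2-SVP), the barrier in free energy (harmonic, 1 atm) above the separated molecules in the gas phase reads 38.3 kcal/mol at B3LYP-D3(BJ)/def2-SVP, 42.0 kcal/mol at B3LYP/6-31G(d), 46.6 kcal/mol at M06-2X/def2-TZVP, 43.0 kcal/mol at ωB97X-D/6-311+G(d,p) and 43.3 kcal/mol at ωB97M-V/def2-TZVP. The blind forecast of 32.0 kcal/mol for the barrier in free energy (harmonic, 1 atm) above the separated molecules at ωB97M-V/def2-TZVP//B3LYP-D3(BJ)/def2-SVP in the gas phase proved 11.3 kcal/mol too low.

Now the two contacts, one at a time, starting at the oxygen end. The finished ring has an O4-C3 distance of 1.46 Å at the product end of the path. The saddle point has an O4-C3 distance of 2.13 Å at the transition state, and the forecast of 2.05 Å for O4-C3 proved 0.08 Å too short, which counts as a hit.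

On the nitrogen side of the ring we find an N9-C2 distance of 1.47 Å at the product end of the path. The optimised saddle point carries an N9-C2 distance of 2.01 Å at the transition state. The forecast of 2.35 Å for N9-C2 proved 0.34 Å too long. The guess that O4-C3 would be the shorter contact does not hold: N9-C2 is the shorter.

We look along the imaginary mode next. Of the stretching of the two forming bonds in the imaginary mode, O4-C3 makes up 39%, and of the stretching of the two forming bonds in the imaginary mode, N9-C2 makes up 61%.

Bond orders and charges come now, and the charges are IAO charges and the bond orders are of Wiberg's kind, in the IAO basis, at B3LYP-D3(BJ)/def2-SVP. The saddle point shows O4-C3 with a bond order of 0.29 at the transition state and N9-C2 with a bond order of 0.43. On the same structure we read O4-N5 with a bond order of 1.39, C3-C2 with a bond order of 1.42 and N9-N5 with a bond order of 2.09. Between the partners, partner A has taken up 0.17 e of charge at the transition state, and partner B has given up 0.17 e of charge at the transition state.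

How far have the forming bonds come? O4-C3 has covered 33% of the way to its product bond order at the transition state, and N9-C2 has covered 44% of the way to its product bond order. On average the two forming bonds stand at 39% of their change in bond order. The blind forecast that the transition state would be central does not hold: the transition state is early.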